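How much does it cost this aryl radical to close its ring, and what does the closure pay back? Here is the step as drawn: `[CH:4](CN(c1[c:7]c(C#N)ccc1Oc1ccc(C(=O)O)c(C(=O)O)c1)C(c1cc(ccc1)[N+]([O-])=O)=O)=[CH2:8]>>N#Cc1[c:7]2c(c(Oc3ccc(C(O)=O)c(C(O)=O)c3)cc1)N(C[CH:4][CH2:8]2)C(c1cc([N+](=O)[O-])ccc1)=O`. In kind, the step is a closure of a six-membered ring by an aryl radical on an allyl group.

Begin with what the drawing settles. In the reactant C7 is the radical carbon of the ring that bears the cyano group, flanked by the carbon holding that cyano group and the carbon holding the amide nitrogen. That nitrogen carries the allyl group, whose alkene carbons are C4 and C8, and a benzoyl group with a nitro substituent. The next ring carbon holds an ether oxygen, and the aryl ring behind that oxygen bears two carboxylic acid groups. One bond forms, C8-C7. C8-C4 becomes a single bond, and in the product C4 is the radical carbon. No bond breaks as drawn.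

What has to be known next? How close do C8 and C7 stand at the saddle point, and has the alkene bond stretched there? The calculation places C8-C7 at 2.43 Å at the saddle, beside C8-C4 of length 1.34 Å in the transition state. What reference belongs beside that second length? It is C8-C4 at 1.32 Å at the reactant end. And the finished ring? Its two bonds appear as C8-C7 at 1.51 Å at the path's end and C8-C4 at 1.49 Å at the product end of the path.

Only now can heights be asked about, and a height needs its terms: the scale is gas-phase electronic energy, from the reactant-side minimum. The origin of coordinates and energies is a neural network potential, OrbMol v2. How high, then, is the climb to the transition state? The answer is a barrier that comes to 1.1 kcal/mol. And what is the balance between the two sides? The step comes with a reaction energy of -43.1 kcal/mol between the two end minima. The barrier belongs to one initial conformer. The potential was trained to match ωB97M-V/def2-TZVPD.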